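We write out the first structure, `[cH:8]1[c:7](-[c:3]2[n:5]([CH3:2])c(O)n[n:6]2)[c:1](Nc2cc(C(F)(F)F)ccc2)ccc1`, compound P. Starting at the trifluoromethyl group, we step onto a benzene ring, cross an amine nitrogen into a second benzene ring, and reach C7, which is bonded to C3 of a triazole ring carrying a hydroxyl group on its other carbon. That C3-C7 bond is the moving part. Next to the axis of compound P, C1 bears a nitrogen substituent, C8 bears a hydrogen, N5 bears a methyl group and N6 is bare. The neural network potential OrbMol v2 gave the coordinates and energies.

Beside it we write `Oc1c(cc(cc1NC(=O)CC)[CH2:11]N[c:14]1c(C#N)c([n:10][n:13]1-[c:12]1[c:16](ccc[cH:15]1)C)C)Cl`, compound Q. Here we begin at the ethyl end of a propanamide chain, pass the amide nitrogen onto a phenol ring that also carries a chlorine, and leave that ring through a methylene carbon and an amine nitrogen. That nitrogen sits on a pyrazole ring with a cyano group and a methyl group on its remaining carbons, and N13 of the pyrazole is bonded to C12 of a benzene ring. N13-C12 is the bond we watch. Next to the axis of compound Q, C16 bears a methyl group, C15 bears a hydrogen, C14 bears a nitrogen substituent and N10 is bare.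

Third we write `c1cc[c:22]([c:18](-[c:23]2[n:20](c(c3c([n:24]2)cccc3)=O)/[N:17]=C/c2c(-c3ccncc3)nn(-c3ccc(C)cc3)c2)[cH:19]1)Cl`, compound R. The walk begins at the methyl group of a methylbenzene ring, moves to a pyrazole ring through its nitrogen, and passes a pyridine ring hanging from the pyrazole. An imine carbon on the pyrazole leads to N17, N17-N20 takes us into a quinazolinone, a benzene ring fused to a ring with a carbonyl group, and C23 of that ring is bonded to C18 of a further benzene ring. C23-C18 is the axis here. Of the four atoms beside the axis of compound R, C22 bears a chlorine, C19 bears a hydrogen, N20 bears a nitrogen substituent and N24 is bare. Each shows the passage of two linked aromatic rings through a common plane. Start and end are drawn alike for each, and the side chains ride along with their rings. How do the barriers rank?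

We take the triazole first and follow its partner ring through. Going through the plane brings N5 of compound P past C8 and N6 past C1. At the transition state the angle between the two ring planes of compound P comes to 3°; it is about 40° in the form it leaves and about 30° in the form it reaches. Where N5 of compound P passes C8, H2···H8 closes to 2.09 Å at the saddle point. Values are gas-phase electronic energy, counted from the first minimum. The computation finds a saddle point 2.9 kcal/mol above the start for compound P. A single starting conformer stands behind each barrier. Counted from the start, the final form of compound P is 1.8 kcal/mol higher.

We turn to the pyrazole and its benzene partner. Going through the plane brings C14 of compound Q past C15 and N10 past C16. The twist of one ring against the other of compound Q moves from about 55° through 11° at the saddle point to about 65°. At the saddle point, where C14 of compound Q meets C15, H11···H15 is down to 2.15 Å. We read off a climb of 9.5 kcal/mol to the saddle point for compound Q. End minus start of compound Q is 0.7 kcal/mol, too little to call one the lower.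

Last comes the quinazolinone and its benzene partner. At the saddle point N20 of compound R faces C19 and N24 faces C22. The twist about C23-C18 of compound R is about 65° in the form it leaves, 5° at the saddle and about 80° in the form it reaches. Where N20 of compound R passes C19, N17···H19 closes to 2.00 Å in the transition structure. The board now carries a climb of 15.8 kcal/mol to the saddle point for compound R. The second minimum of compound R sits 1.1 kcal/mol above the first. The potential approximates ωB97M-V with def2-TZVPD.

Setting the barriers side by side, we can answer our question. From the lowest barrier to the highest the order is compound P, compound Q, compound R. We keep the drawings in view: a triazole, a pyrazole and a quinazolinone sit on the axes, each with its own groups around it. These are different molecules, so a gap in barrier need not come from the axis alone. We also mark on the board what the calculation covers. Each molecule has one located saddle point here, and more may exist.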